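A: Start with the groups as drawn: `O=[N+]([O-])c1ccc([C:7]2=[CH:6][C:5](=O)[C@H:9]2Cl)cc1>>O=[N+]([O-])c1ccc(/[C:7]([CH:6]=[C:5]=O)=[CH:9]/Cl)cc1`. On the left, C5 carries the carbonyl oxygen, C6 a hydrogen, C7 the nitrophenyl group, and C9 a hydrogen and the chlorine.

B: And the ring?

A: The reactant holds a four-membered ring, and the product holds none. C5-C9 breaks, C5-C6 rises to a double bond, C7-C9 rises to a double bond, and C6-C7 drops to a single bond. In the product as drawn, the chlorine stands cis to the arm on C7 that ends in the ketene.

B: So what kind of step is that?

A: As drawn, from left to right, this step is an electrocyclic ring opening of a cyclobutenone to a vinylketene.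

B: How high would one expect the climb to be from the structures alone?

A: The forecaster reasoned that the chlorine should turn inward during the opening. It reasoned that a group with lone pairs should prefer to turn outward, so the inward path would pay a penalty. The forecaster expected conjugation with the nitrophenyl group to take a little off the barrier. It concluded that the barrier should be that of the parent opening plus the penalty, minus that gain.

B: And the end of the step?

A: The forecaster reasoned that opening the ring should release energy, but that a carbon-carbon single bond traded for a weaker ketene pi bond should cost about as much. It judged that the inward chlorine would leave the product somewhat above the reactant.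

B: Now the calculation. What is the reference?

A: Unless something else is named, an energy here is an electronic energy at ωB97M-V/def2-TZVP on geometries from B3LYP-D3(BJ)/def2-SVP in the gas phase, and a barrier is counted from the reactant at its lowest located minimum. The calculation gives a barrier of 34.5 kcal/mol in electronic energy above the reactant at its lowest located minimum at ωB97M-V/def2-TZVP//B3LYP-D3(BJ)/def2-SVP in the gas phase. The blind forecast of 31.0 kcal/mol for the barrier in electronic energy above the reactant at its lowest located minimum at ωB97M-V/def2-TZVP//B3LYP-D3(BJ)/def2-SVP in the gas phase lies 3.5 kcal/mol under the calculated value.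

B: What do other functionals say on the same structures?

A: On the geometries optimised at B3LYP-D3(BJ)/def2-SVP, the saddle point's and those of the minima on both sides, the barrier in electronic energy above the reactant at its lowest located minimum in the gas phase comes to 32.3 kcal/mol at B3LYP-D3(BJ)/def2-SVP, 32.8 kcal/mol at B3LYP/6-31G(d), 35.5 kcal/mol at M06-2X/6-31G(d), 37.3 kcal/mol at ωB97X-D/def2-SVP and 34.5 kcal/mol at ωB97M-V/def2-TZVP. Take the shifts one at a time. Going from B3LYP-D3(BJ)/def2-SVP to B3LYP/6-31G(d)//B3LYP-D3(BJ)/def2-SVP, in electronic energy in the gas phase, moves the barrier, counted from the reactant at its lowest located minimum, by 0.4 kcal/mol, which counts as about the same. Next, going from B3LYP-D3(BJ)/def2-SVP to M06-2X/6-31G(d)//B3LYP-D3(BJ)/def2-SVP, in electronic energy in the gas phase, raises the barrier, counted from the reactant at its lowest located minimum, by 3.2 kcal/mol. Then, going from B3LYP-D3(BJ)/def2-SVP to ωB97X-D/def2-SVP//B3LYP-D3(BJ)/def2-SVP, in electronic energy in the gas phase, raises the barrier, counted from the reactant at its lowest located minimum, by 4.9 kcal/mol.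

B: And with a continuum around the molecule?

A: Going from the gas phase to a conductor-like polarizable continuum model of acetonitrile at B3LYP-D3(BJ)/def2-SVP, in electronic energy, raises the barrier, counted from the reactant at its lowest located minimum, by 1.8 kcal/mol. The second model of that solvent goes the same way: going from the gas phase to the SMD (solvation model based on density) continuum model of acetonitrile at B3LYP-D3(BJ)/def2-SVP, in electronic energy, raises the barrier, counted from the reactant at its lowest located minimum, by 2.3 kcal/mol. For the remaining solvent, going from the gas phase to the SMD (solvation model based on density) continuum model of toluene at B3LYP-D3(BJ)/def2-SVP, in electronic energy, raises the barrier, counted from the reactant at its lowest located minimum, by 1.5 kcal/mol.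

B: Where does the step lead?

A: The step has a reaction energy of -0.5 kcal/mol in electronic energy between the minima at the two ends of the path at ωB97M-V/def2-TZVP//B3LYP-D3(BJ)/def2-SVP in the gas phase. It shows a reaction energy of -2.2 kcal/mol in electronic energy between the minima at the two ends of the path at B3LYP-D3(BJ)/def2-SVP in the gas phase. The calculation also gives a reaction energy of -0.5 kcal/mol in electronic energy between the separate, relaxed molecules of the two sides at ωB97M-V/def2-TZVP//B3LYP-D3(BJ)/def2-SVP in the gas phase. Turning to the product's energy, the blind forecast of 4.0 kcal/mol for the reaction energy in electronic energy between the separate, relaxed molecules of the two sides at ωB97M-V/def2-TZVP//B3LYP-D3(BJ)/def2-SVP in the gas phase lies 4.5 kcal/mol over the calculated value.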